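The forecaster reasoned that the five-membered ring would come apart into dinitrogen and a three-atom dipole. The reactant is `C[n:7]1[n:3][n:8][c:5](C(F)(F)F)[n:6]1`, a ring of four nitrogen atoms and one carbon atom, linked in the order N7, N3, N8, C5, N6 and back to N7. The methyl group stands on N7 and the trifluoromethyl group on C5. The products as drawn are `C[N-:7][N+:6]#[C:5]C(F)(F)F` and `[N:3]#[N:8]`. N3 and N8 leave as the dinitrogen molecule, while N7, N6 and C5 stay joined as a chain with the methyl group at one end and the trifluoromethyl group at the other. The step drawn here, read from left to right, is a loss of dinitrogen from a 2,5-disubstituted tetrazole to a nitrile imine. Two ring bonds must break, C5-N8 and N7-N3. The drawn products show a triple bond between N3 and N8 and another between C5 and N6.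

The forecaster argued that the ring would lose its cyclic delocalization before the triple bond of dinitrogen and the dipole had developed, and it reasoned that this loss would stand behind the barrier. It judged that extrusions of this kind would be slow thermal processes needing strong heating. The forecaster thought that the trifluoromethyl group at the carbon end and the methyl group at the anionic nitrogen end would each stabilize the forming dipole, probably mistakenly in the case of the methyl group, a weak electron donor, and it concluded that the barrier should lie under that of a bare ring. The forecaster reasoned that the step should cost electronic energy overall, since forming dinitrogen would be paid for by breaking up the ring. The forecaster mistakenly argued that C5-N8 would be the weaker ring bond, though the nitrogen-nitrogen bond N7-N3 is the weaker of the two, and so it expected C5-N8 to stretch further at the saddle point than N7-N3. The forecaster concluded that with both bonds stretched well beyond their ring values the transition state would be late.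

What does the calculation make of the two breaking bonds? The carbon-nitrogen bond comes up for inspection with the optimised structures, which have C5-N8 measuring 1.35 Å at the reactant end of the path and C5-N8 measuring 1.79 Å at the transition state. The forecast of 2.05 Å for C5-N8 came out 0.26 Å too long. For the nitrogen-nitrogen bond, the computed structures have N7-N3 measuring 1.33 Å at the reactant end of the path and N7-N3 measuring 2.28 Å at the transition state. At this second distance, the forecast of 1.85 Å for N7-N3 came out 0.43 Å too short.

How far have the bonds changed at the saddle point? By bond order is meant the Wiberg bond order in the IAO basis, by charge the IAO charge, at B3LYP-D3(BJ)/def2-SVP. For the two breaking bonds, the bond order of N7-N3 at the transition state, 0.26, is smaller than that of C5-N8, 0.52. The other three bonds among the reacting atoms show a bond order of 1.78 for C5-N6 at the transition state, a bond order of 2.58 for N3-N8 and a bond order of 1.55 for N6-N7. In terms of progress, C5-N8 stands at 62% of its change in bond order, and N7-N3 stands at 80% of its change in bond order. Over both, the two breaking bonds have made 71% of their change in bond order on average, with a synchronicity of 0.87 at the transition state. As to the sequence, along the path N7-N3 changes before C5-N8. In its overall form, the path has a single stage. The blind forecast that the transition state would be late holds: the saddle point is late.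

Charge shifts over the atoms of the breaking bonds as well. On N7, the atom bearing the methyl group, the computed values are N7 with a charge of 0.16 e at the reactant end of the path and N7 with a charge of -0.16 e at the transition state. At the ring carbon the calculation places C5 with a charge of 0.11 e at the reactant end of the path and C5 with a charge of -0.02 e at the transition state. Of the two atoms departing as dinitrogen, one comes with N8 with a charge of -0.19 e at the reactant end of the path and N8 with a charge of -0.01 e at the transition state. The other comes with N3 with a charge of -0.09 e at the reactant end of the path and N3 with a charge of -0.02 e at the transition state.

What remains is the energy of the step and the height of its climb. What follows is electronic energy at ωB97M-V/def2-TZVP on geometries from B3LYP-D3(BJ)/def2-SVP in the gas phase wherever nothing else is named, with each barrier counted from the minimum at the reactant end of the path. Between reactant and products, the calculation has a 25.3 kcal/mol reaction energy in electronic energy between the minima at the two ends of the path at ωB97M-V/def2-TZVP//B3LYP-D3(BJ)/def2-SVP in the gas phase. Two continuum media give a view of the climb away from the gas phase. Going from the gas phase to the SMD (solvation model based on density) continuum model of toluene at B3LYP-D3(BJ)/def2-SVP, in electronic energy, raises the barrier, counted from the reactant at its lowest located minimum, by 3.0 kcal/mol. Going from the gas phase to the SMD (solvation model based on density) continuum model of acetonitrile at B3LYP-D3(BJ)/def2-SVP, in electronic energy, raises the barrier, counted from the reactant at its lowest located minimum, by 5.3 kcal/mol. The height itself comes from a comparison of methods on one set of structures. Keeping the structures of the saddle point and of the minima on both sides as B3LYP-D3(BJ)/def2-SVP gave them, the barrier in electronic energy above the minimum at the reactant end of the path in the gas phase is 45.1 kcal/mol at B3LYP-D3(BJ)/def2-SVP, 52.3 kcal/mol at M06-2X/def2-TZVP, 52.2 kcal/mol at ωB97X-D/6-311+G(d,p), 56.1 kcal/mol at ωB97X-D/def2-SVP and 52.6 kcal/mol at ωB97M-V/def2-TZVP. The blind forecast of 42.0 kcal/mol for the barrier in electronic energy above the minimum at the reactant end of the path at ωB97M-V/def2-TZVP//B3LYP-D3(BJ)/def2-SVP in the gas phase came out 10.6 kcal/mol too low.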